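Start with what stands on the reacting atoms in `C[N:1]([SiH3:4])[C:5](c1cccc(F)c1)=[O:8]>>C/[N:1]=[C:5](\c1cccc(F)c1)[O:8][SiH3:4]`. On the left, N1 carries three groups: a methyl group, the silyl group with Si4 and its three hydrogens, and the carbonyl carbon C5. C5 is double-bonded to O8, and besides N1 it carries a phenyl ring with a fluorine at a meta position. O8 is bonded to C5 alone. The molecule is an amide with silicon on its nitrogen, and neither N1 nor C5 bears a hydrogen. The step drawn here, read from left to right, is a 1,3-shift of a silyl group from nitrogen to oxygen.

N1 and O8 are both bonded to C5 and not to each other, so Si4 passes from one end of this three-atom chain to the other. Si4-N1 breaks and Si4-O8 forms. N1-C5 rises to a double bond, and C5-O8 drops to a single bond. The methyl group remains on N1, the aryl ring remains on C5, and the three hydrogens remain on Si4. The fluorine stands on a ring carbon two ring bonds from the carbon attached to C5, so it is on none of the reacting atoms.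

The product is an imidate with silicon on oxygen. N1 now has two neighbours, the methyl carbon and C5, and O8 also has two, C5 and Si4. C5 has three neighbours on both sides of the arrow.

Electronic energies in the gas phase, barriers from the reactant at its lowest located minimum; both levels on geometries from B3LYP-D3(BJ)/def2-SVP. At B3LYP/def2-SVP this step's barrier is 10.9 kcal/mol, at B3LYP-D3(BJ)/def2-SVP 11.9 kcal/mol: a move by +1.0 kcal/mol. The 137 steps of its class computed alike show +1.0 kcal/mol in the median for that change, eight of ten between +0.6 kcal/mol and +1.5 kcal/mol: this step lies inside that span. Add the class's median to a barrier at B3LYP/def2-SVP: in eight of ten or more of these steps the sum lay within 0.5 kcal/mol of the barrier at B3LYP-D3(BJ)/def2-SVP; on a next step of the class allow for as much. For this step the sum is 11.9 kcal/mol and the barrier at B3LYP-D3(BJ)/def2-SVP 11.9 kcal/mol: 0.0 kcal/mol apart, within the allowance; without the median added the miss is 1.0 kcal/mol; this step is itself among the 137 steps counted.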